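How high is the barrier when the silyl group hops from one oxygen to the other in this molecule, and what does the transition state look like?

Let us take it slowly and start from the structures alone: `C[Si:1](C)(C)[O:5]/[CH:2]=[CH:7]\[C:9](c1ncco1)=[O:3]>>C[Si:1](C)(C)[O:3]/[C:9](c1ncco1)=[CH:7]\[CH:2]=[O:5]`. The forecaster pictured the silicon passing between the two oxygens in a cyclic arrangement, its coordination expanded. It reasoned that the cis double bond should hold O5 and O3 close to each other.

Before going on with that thought, read the drawing atom by atom. On the left, Si1 carries three methyl groups and sits on O5. O5 is bonded to C2, C2 is double-bonded to C7, and C7 is joined to C9. C9 carries the carbonyl oxygen O3 and an oxazole ring. On the right, Si1 sits on O3, C9 is double-bonded to C7, and C2 is an aldehyde carbon with O5 as its carbonyl oxygen. So O3-Si1 forms and O5-Si1 breaks. Along the chain, C2-O5 rises to a double bond, C7-C2 drops to a single bond, C9-C7 rises to a double bond, and O3-C9 drops to a single bond.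

The step drawn here, read from left to right, is a 1,5-shift of a silyl group between the two oxygens of a silyl enol ether of a 1,3-dicarbonyl compound.

Now back to the forecaster. It judged that the two sides should lie close in energy. The forecaster concluded that the transition state should therefore be central, with both silicon-oxygen bonds stretched well beyond a normal bond. It guessed that the forming O3-Si1 should be a little longer than the breaking O5-Si1. The forecaster thought the barrier should stay below that of a process breaking a bond outright and should include the cost of freezing the chain into the cyclic arrangement.

Now we can turn to the calculation. What follows is free energy (low modes after Grimme, 1 M) at ωB97M-V/def2-TZVP on geometries from B3LYP-D3(BJ)/def2-SVP in the gas phase wherever nothing else is named, with each barrier counted from the reactant at its lowest located minimum. The climb for this step comes out as a barrier of 13.5 kcal/mol in free energy (low modes after Grimme, 1 M) above the reactant at its lowest located minimum at ωB97M-V/def2-TZVP//B3LYP-D3(BJ)/def2-SVP in the gas phase. The blind forecast of 22.0 kcal/mol for the barrier in free energy (low modes after Grimme, 1 M) above the reactant at its lowest located minimum at ωB97M-V/def2-TZVP//B3LYP-D3(BJ)/def2-SVP in the gas phase was 8.5 kcal/mol too high. For the balance of the step, the calculation gives a -1.0 kcal/mol reaction energy in free energy (low modes after Grimme, 1 M) between the separate, relaxed molecules of the two sides at ωB97M-V/def2-TZVP//B3LYP-D3(BJ)/def2-SVP in the gas phase.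

Next, the geometry, one bond at a time. The breaking bond starts from O5-Si1 measuring 1.72 Å at the reactant end of the path, and next comes O5-Si1 measuring 1.96 Å at the transition state. The forecast of 2.00 Å for O5-Si1 was 0.04 Å too long, which counts as a hit. The forming bond has O3-Si1 measuring 1.72 Å at the product end of the path, and beside that stands O3-Si1 measuring 1.96 Å at the transition state. The forecast of 2.10 Å for O3-Si1 was 0.14 Å too long, which counts as a hit. O3-Si1 at the transition state, 1.96 Å, and O5-Si1, 1.96 Å, are about the same.

That leaves the look of the transition state, and here two terms need defining: by bond order is meant the Wiberg bond order in the IAO basis, by charge the IAO charge, at B3LYP-D3(BJ)/def2-SVP. The two bonds to silicon carry an O3-Si1 bond order of 0.43 at the transition state and an O5-Si1 bond order of 0.43. Along the carbon chain stand a C9-C7 bond order of 1.32 and a C7-C2 bond order of 1.38. The two carbon-oxygen bonds carry a C2-O5 bond order of 1.45 and an O3-C9 bond order of 1.39.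

The charges go in pairs, each atom beside itself. The oxygen giving up silicon starts as O5 with a charge of -0.52 e at the reactant end of the path, and next comes O5 with a charge of -0.45 e at the transition state. The oxygen receiving it starts as O3 with a charge of -0.45 e at the reactant end of the path, and next comes O3 with a charge of -0.46 e at the transition state. The silicon itself starts as Si1 with a charge of 1.29 e at the reactant end of the path, and next comes Si1 with a charge of 1.25 e at the transition state.

Now for how far each bond has travelled. O3-Si1 has made 62% of its change in bond order, and O5-Si1 has made 38% of its change in bond order. On average the two forming and breaking bonds stand at 50% of their change in bond order. Concerning the place of the transition state on the path, the blind forecast that the transition state would be central holds: the transition state is central.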